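`[C:7]1([C:9](=O)O)([NH2:10])[CH2:8][CH2:6][N:2]([c:4]2[n:5]cc(-c3cc(-c4ccccn4)c4sc(NC(=O)NCC)nc4c3)cn2)[CH2:1][CH2:3]1`

Let us start with what hangs off the ring: at one end, N2 is bonded to C4 of a pyrimidine ring, which leads on to a benzothiazole carrying a pyridine ring and an ethyl urea; at the other end, C7 holds an amino group, N10, and a carboxylic acid through C9. On the board we have `[C:7]1([C:9](=O)O)([NH2:10])[CH2:8][CH2:6][N:2]([c:4]2[n:5]cc(-c3cc(-c4ccccn4)c4sc(NC(=O)NCC)nc4c3)cn2)[CH2:1][CH2:3]1`. We trace the moving part around the ring, C1-C3-C7-C8-C6-N2, and close it through N2-C1. The step is a piperidine ring leaving its chair. N10 on C7 is axial and C9 on C7 is equatorial in the starting chair. OrbMol v2 (a neural network potential) yielded the geometries and energies.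

The forecaster started from the cost of a simple carbocycle of the same ring size, climbing to a crest and settling in a twist-boat, and then adjusted for what differs here. It reasoned that N2 gives its lone pair to the electron-poor pyrimidine and stands nearly planar, which flattens the ring at that end, eases the torsions on C1-N2 and C6-N2, and ought to bring both crest and product slightly down. The large aryl system seemed remote from the motion, fit only to stay coplanar with N2 while its flanking ring hydrogens adjusted a little. At C7 the forecaster judged the axial N10 small, with only mild contacts to the axial hydrogens on C1 and C6, and it took the twist-boat to relieve some of these while C9 became roughly isoclinal. That small gain looked partly offset by new contacts between flagpole-like hydrogens. The hydrogen bond between N10 and the acid group at C9 depended, in its view, on rotation about C7-C9 and not on ring shape, and it was thought to survive throughout and add little. Overall the forecaster settled on a barrier slightly below the carbocycle value and a twist-boat sitting about as far above the chair as in the carbocycle.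

Now we let the ring go and follow it. The two minima are a chair and a twist-boat. The potential aims to copy ωB97M-V with def2-TZVPD. We watch N2 first, the atom carrying the pyrimidine ring. The total of the bond angles around N2 goes from about 355° in the chair to 359° at the top of the barrier and to about 360° in the twist-boat. The departure from flat about C4-N2 is about 5° at the top of the barrier. The zero is the starting form, in gas-phase electronic energy. Leaving the chair costs us a barrier of 5.5 kcal/mol. The path started from one initial conformer. Now we set the forecast beside this. The guess for the barrier, 9.8 kcal/mol, turned out 4.3 kcal/mol too high. Next we look at where the path stops. The step ends 2.8 kcal/mol above its start. That leaves a return barrier of 2.7 kcal/mol. On end minus start the forecaster gave 4.8 kcal/mol, which is 2.0 kcal/mol too high. We add two notes on the board. Whether this chair is the lower of the two was not computed. This is the first leg of a ring inversion; the way on to the other chair was not computed.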